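`C[C:1]1=[CH:9][CH:8]=[CH:2]C1.C[CH:7]=[O:4]>>C[C@@:1]12C[C@@H:2]([CH:8]=[CH:9]1)[C@@H:7](C)[O:4]2` is the methyl member and `C[C:1]1=[CH:9][CH:8]=[CH:2]C1.FC(F)(F)[CH:7]=[O:4]>>C[C@:1]12C[C@H:2]([CH:8]=[CH:9]1)[C@H:7](C(F)(F)F)[O:4]2` the trifluoromethyl member. Read from left to right, both reactions drawn here are of one class: each is a hetero-Diels-Alder reaction of a diene with a heterodienophile.

Same in both: the diene is methylcyclopentadiene, a five-membered carbon ring with double bonds at C1-C9 and C2-C8 and a methylene carbon linking C1 to C2. C1 and C2 are the diene's ends, C8 and C9 its inner carbons, and C1 carries a methyl group that stays put throughout. The partner is an aldehyde, with C7 doubly bonded to O4: acetaldehyde in the methyl member, trifluoroacetaldehyde in the trifluoromethyl member.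

Bond changes, same for both: C2-C7 forms and C1-O4 forms. Nothing is drawn as breaking outright. C7-O4 drops to a single bond, C2-C8 drops to a single bond, C9-C1 drops to a single bond, and C8-C9 rises to a double bond.

The one thing changed is the group on C7, methyl in one member and trifluoromethyl in the other. It sits directly on a reacting atom, one that gains a bond.

Products: bridged bicyclic ethers, with C1 and C2 as bridgeheads joined by three bridges: the methylene carbon, C8 with C9, and C7 with O4.

Both kinds of energy rest on the geometries computed at B3LYP-D3(BJ)/def2-SVP, and the harmonic frequencies are computed there too; which barrier is the lower is said only for gaps over 1.0 kcal/mol; the barriers are given at B3LYP-D3(BJ)/def2-SVP, in the gas phase, all of them; either member's barrier starts from the separated molecules; the free energies are for 298.15 K, each molecule taken as an ideal gas at 1 atm; at the saddle point the two molecules move as one: of two molecules' translation and rotation only one molecule's is left, and the free energy counts that loss where the electronic energy does not.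

The methyl member comes to a barrier of 15.0 kcal/mol in electronic energy, the trifluoromethyl member to one of 2.8 kcal/mol; between the two lies a gap of 12.2 kcal/mol, the trifluoromethyl member being the lower.

The barriers in free energy are 30.5 kcal/mol for the methyl member and 18.6 kcal/mol for the trifluoromethyl member: the trifluoromethyl member has the lower barrier, by 11.9 kcal/mol.

The methyl member's barrier moves by +15.5 kcal/mol from electronic energy to free energy, the trifluoromethyl member's by +15.8 kcal/mol: the gap (the trifluoromethyl member's barrier less the methyl member's) goes from -12.2 kcal/mol to -11.9 kcal/mol and so moves by 0.3 kcal/mol.

Taking the counted pairs of the class together, 509 pairs of 516 reactions, by size, the median move is 15.2 kcal/mol for a barrier and 0.4 kcal/mol for a gap, and eight gaps of ten move by 0.7 kcal/mol or less; 357 of the pairs have a gap that is called in electronic energy: in free energy the order is kept in 325 of these, turned round in none and too close to call in 32; this pair is among those counted.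

Should a further pair of this class come up, the estimate of the gap in free energy is the gap in electronic energy, to within 0.7 kcal/mol in eight cases of ten; a single barrier is another matter: its median move, 15.2 kcal/mol, is at least twice the gap's, 0.4 kcal/mol; what is counted is what the change of the kind of energy does to a pair's gap, not the error of the harmonic treatment.

Worked on this pair: a move of 0.3 kcal/mol, within the allowance of 0.7 kcal/mol; and the order stands: the lower barrier is the trifluoromethyl member's in electronic energy and in free energy.

How often such an estimate holds was counted on some computed cases of the class; for further cases it may hold less often.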